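`C[Si:1](C)(C)[CH2:6][C:2](C1CC1)=[O:5]>>C[Si:1](C)(C)[O:5][C:2](C1CC1)=[CH2:6]`

`COC(OC)[C:2](=[O:5])[CH2:6][Si:1](C)(C)C>>COC(OC)[C:2]([O:5][Si:1](C)(C)C)=[CH2:6]`

Each of the two reactions drawn here, read from left to right, is a 1,3-shift of a silyl group from carbon to oxygen.

Both reactants are ketones with the same reacting core: the carbonyl carbon C2 is double-bonded to O5 and single-bonded to the methylene carbon C6, and C6 bears a trimethylsilyl group through its silicon atom Si1. In the cyclopropyl member and in the dimethoxymethyl member alike, the bond Si1-O5 forms and Si1-C6 breaks; C6-C2 rises to a double bond and C2-O5 drops to a single bond. The three methyl groups stay on Si1 as drawn. The one group that differs stands on C2. In the cyclopropyl member it is a three-membered carbon ring, joined to C2 through one ring carbon. In the dimethoxymethyl member it is a single carbon bearing one hydrogen and two methoxy groups, joined to C2 through that carbon. C2 itself forms no bond to Si1 and loses none; its neighbours C6 and O5 are the two atoms that exchange Si1. Each product is a silyl enol ether: O5 bears the trimethylsilyl group, C2 keeps the varied group, and C6 is the methylene end of the carbon-carbon double bond.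

The kind of energy and the level stay the same throughout: electronic energy, at B3LYP-D3(BJ)/def2-SVP; both members' barriers are counted from the reactant at its lowest located minimum; the geometries come from the gas phase for both media; which barrier is the lower is said only for gaps over 1.0 kcal/mol.

In the gas phase the calculation gives 34.1 kcal/mol for the cyclopropyl member and 39.0 kcal/mol for the dimethoxymethyl member: the two lie 4.9 kcal/mol apart, and the cyclopropyl member has the lower barrier.

For the cyclopropyl member the barrier in a conductor-like polarizable continuum model of acetonitrile is 35.9 kcal/mol, for the dimethoxymethyl member it is 39.0 kcal/mol; the cyclopropyl member's is the lower by 3.1 kcal/mol.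

Between the gas phase and the conductor-like model of acetonitrile the two barriers move by +1.8 kcal/mol (the cyclopropyl member) and 0.0 kcal/mol (the dimethoxymethyl member): the gap (the dimethoxymethyl member's barrier less the cyclopropyl member's) goes from +4.9 kcal/mol to +3.1 kcal/mol and so moves by 1.8 kcal/mol.

With 196 pairs of 185 reactions of this class counted, the median size of a barrier's move is 0.8 kcal/mol, that of a gap's move 0.5 kcal/mol; 0.9 kcal/mol or less is the move of eight gaps in ten; of the 127 pairs whose gap is called in the gas phase, the order in the conductor-like model of acetonitrile is the same in 114, the reverse in none and too close to call in 13; this pair is among those counted.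

If a further pair of this class is in question, the gap in the gas phase carries over to the conductor-like model of acetonitrile as it is, within 0.9 kcal/mol in eight cases of ten; a barrier by itself moves by 0.8 kcal/mol in the median, more than a gap (0.5 kcal/mol) but less than twice as far; these numbers leave aside how near the continuum model comes to the truth.

With 1.8 kcal/mol, the move of this pair's gap lies beyond the allowance of 0.9 kcal/mol; and the order stands: the lower barrier is the cyclopropyl member's in the gas phase and in the conductor-like model of acetonitrile.

How often such an estimate holds was counted on some computed cases of the class; for further cases it may hold less often.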